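Take the step as drawn: `CC(=O)[N-:6]/[N+:5](C)=[N:8]/C.C1C[CH:2]=[CH:7]O1>>CC(=O)[N:6]1[N:5](C)[N:8](C)[C@@H:7]2OCC[C@H:2]12`. On the dipole, N6 carries the acetyl group and a formal minus charge. N5, the middle atom, carries a methyl group and a formal plus charge. N8 carries a methyl group and is drawn double to N5. The alkene is a five-membered ring holding one oxygen atom. Of its two reacting carbons, C7 is joined to that oxygen and C2 to a ring methylene. As drawn, from left to right, this step is a 1,3-dipolar cycloaddition of an azimine to an alkene. N8-C7 and N6-C2 form. N8-N5 drops to a single bond, and so does C7-C2. The transition state here is exo.

What has to be known before anyone quotes a barrier for this saddle point? Which kind of energy is meant? From which starting point is it counted? How far apart do the quoted values lie?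

The terms have to be fixed: unless something else is named, barriers are counted from the separated molecules and given in electronic energy, in the gas phase, at ωB97M-V/def2-TZVP//B3LYP-D3(BJ)/def2-SVP. On those terms the calculation places the saddle point at a 12.5 kcal/mol barrier above the separated molecules, in electronic energy at ωB97M-V/def2-TZVP//B3LYP-D3(BJ)/def2-SVP in the gas phase.

What does the zero-point motion of the nuclei contribute? Next on the ladder comes a 14.0 kcal/mol barrier above the separated molecules, in electronic energy with zero-point energy at ωB97M-V/def2-TZVP//B3LYP-D3(BJ)/def2-SVP in the gas phase. And with thermal terms in the count? Then comes a 13.2 kcal/mol barrier above the separated molecules, in enthalpy at ωB97M-V/def2-TZVP//B3LYP-D3(BJ)/def2-SVP in the gas phase. The sceptic now asks for the free energy, and the computed figure is a 28.4 kcal/mol barrier above the separated molecules, in free energy (harmonic, 1 atm) at ωB97M-V/def2-TZVP//B3LYP-D3(BJ)/def2-SVP in the gas phase.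

How much hangs on the treatment of the low modes? The other treatment brings a 28.2 kcal/mol barrier above the separated molecules, in free energy (low modes after Grimme, 1 atm) at ωB97M-V/def2-TZVP//B3LYP-D3(BJ)/def2-SVP in the gas phase.

One choice remains open. The standard state of a free energy is the reference concentration assigned to every dissolved species, in place of the reference pressure assigned to a gas. On the molar standard state the figure is a 26.5 kcal/mol barrier above the separated molecules, in free energy (harmonic, 1 M) at ωB97M-V/def2-TZVP//B3LYP-D3(BJ)/def2-SVP in the gas phase. With both choices applied the calculation has a 26.3 kcal/mol barrier above the separated molecules, in free energy (low modes after Grimme, 1 M) at ωB97M-V/def2-TZVP//B3LYP-D3(BJ)/def2-SVP in the gas phase.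

From where is the count made? Two partners offer two zeros: the separated molecules and the complex that they form. Counted from the complex of the two partners the barrier in electronic energy at B3LYP-D3(BJ)/def2-SVP in the gas phase is 11.9 kcal/mol higher than counted from the separated molecules. One caution: in a basis of this size each partner borrows the other's basis functions once the two are close, which lowers the complex and the transition state by a few kcal/mol against the separated molecules (basis-set superposition). And the opening figure, recounted from that complex? The calculation places it at a 21.7 kcal/mol barrier above the complex of the two partners, in electronic energy at ωB97M-V/def2-TZVP//B3LYP-D3(BJ)/def2-SVP in the gas phase. From the same complex, the free energy stands at a 24.5 kcal/mol barrier above the complex of the two partners, in free energy (harmonic, 1 atm) at ωB97M-V/def2-TZVP//B3LYP-D3(BJ)/def2-SVP in the gas phase.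

Where does the step lead? The geometry calculation finds a reaction energy that comes to -31.2 kcal/mol between the minima at the two ends of the path, in electronic energy at B3LYP-D3(BJ)/def2-SVP in the gas phase. The final figure is a reaction energy that comes to -35.7 kcal/mol between the minima at the two ends of the path, in electronic energy at ωB97M-V/def2-TZVP//B3LYP-D3(BJ)/def2-SVP in the gas phase.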